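Could you walk me through this reaction, starting from the structures and going along its path?

Gladly. Let us start with the drawing: `CC/[CH:9]=[N+:6](/C)[O-:2].CO[C:4](C)=[CH2:3]>>CC[C@H:9]1[N:6](C)[O:2][C@:4](C)(OC)[CH2:3]1`.

As drawn, from left to right, this step is a 1,3-dipolar cycloaddition of a nitrone to an alkene.

Take the left-hand molecule atom by atom. C9 carries an ethyl group and one hydrogen, and it is joined by a double bond to N6. N6 bears a methyl group and the formal positive charge. Its third neighbour is O2, which bears the formal negative charge. So C9, N6 and O2 form a chain of three atoms, with one charge on the middle atom and the other on an end.

Now the right-hand molecule. C3 is a methylene end, with two hydrogens and a double bond to C4. C4 is the substituted end of that double bond: it carries a methyl group and a methoxy group, whose oxygen is not one of the labelled atoms.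

Compare the two sides of the arrow. Two bonds form, C9-C3 and O2-C4. C9-N6 drops to a single bond, and C3-C4 drops to a single bond. In the drawn product the ethyl group stays on C9, the methyl group stays on N6, and the methyl and methoxy groups stay on C4. The product as drawn holds a ring of five atoms. Going round it from C9, you pass N6, O2, C4 and C3. C9 and C4 are stereocentres in it. The calculation follows the exo form of the transition state, with methyl as the reference group.

To follow the path, we need two conventions. Unless something else is named, barriers are counted from the complex of the two partners and given in electronic energy, in the gas phase, at B3LYP-D3(BJ)/def2-SVP. The bond orders are of Wiberg's kind, in the IAO basis. The path runs in one stage.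

Keep your eye on the two pairs of atoms that end up bonded, C9 with C3 and O2 with C4. 25% of the way along the stretch of the path in which the bonds change, the electronic energy at B3LYP-D3(BJ)/def2-SVP in the gas phase lies 13.0 kcal/mol above the complex of the two partners; C9-C3 measures 2.37 Å (bond order 0.18), O2-C4 measures 2.44 Å (0.12).

Where does the transition state lie? The transition state comes at 41% of the stretch of the path in which the bonds change.

How high does it stand? The calculation gives a barrier of 15.8 kcal/mol above the complex of the two partners, in electronic energy at B3LYP-D3(BJ)/def2-SVP in the gas phase, and beside it stands a barrier of 18.9 kcal/mol above the complex of the two partners, in electronic energy at ωB97M-V/def2-TZVP//B3LYP-D3(BJ)/def2-SVP in the gas phase.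

How far have the bond changes come there? Judged by how far the bond changes have come at the transition state, 35% on average (under 40% early, over 60% late), the transition state is early; the per cent of the stretch says where it lies on the way, which is another measure.

Now look again at the same two pairs, C9-C3 and O2-C4. 99% of the way along the stretch of the path in which the bonds change, the electronic energy at B3LYP-D3(BJ)/def2-SVP in the gas phase lies 19.5 kcal/mol below the complex of the two partners; C9-C3 measures 1.57 Å (bond order 0.97), O2-C4 measures 1.56 Å (0.84). From the point at 99% of that stretch the energy has 5.6 kcal/mol yet to fall to the minimum at the product end of the path. The step as a whole has a -25.1 kcal/mol reaction energy between the minima at the two ends of the path, in electronic energy at B3LYP-D3(BJ)/def2-SVP in the gas phase.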